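`CC[n:1]1[n:8][c:9](C(OC)OC)[o:7][c:4]1=O`

Take the two bonds that have to break, C9-O7 and N1-C4, and find them in the drawing: `CC[n:1]1[n:8][c:9](C(OC)OC)[o:7][c:4]1=O>>CC[N-:1][N+:8]#[C:9]C(OC)OC.O=[C:4]=[O:7]`.

The step drawn here, read from left to right, is a loss of carbon dioxide from a 1,3,4-oxadiazol-2(3H)-one to a nitrile imine.

What are you looking at on the left? You have a single molecule, `CC[n:1]1[n:8][c:9](C(OC)OC)[o:7][c:4]1=O`, built on a five-membered ring of N1, N8, C9, O7 and C4. A carbonyl oxygen sits on C4, an ethyl group sits on N1, and C9 carries a carbon bearing two methoxy groups.

What stands on the right? You now have two separate molecules. One is carbon dioxide, `O=[C:4]=[O:7]`, made up of C4, O7 and the carbonyl oxygen. The other is the nitrile imine, `CC[N-:1][N+:8]#[C:9]C(OC)OC`, an open chain that holds N1, N8 and C9. With those two bonds gone, the ring is open in two places.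

Which bonds are new? As drawn, no bond forms between atoms that were unconnected on the left. The change lies in two bonds that remain: C4-O7 rises to a double bond, and C9-N8, a double bond in the ring, rises to a triple bond.

Where are the formal charges? The ring carries none. On the right, N1 has a formal negative charge and N8 a formal positive one, and carbon dioxide is neutral.

In this class one molecule becomes two; everything here is at B3LYP-D3(BJ)/def2-SVP in the gas phase, the geometries and harmonic frequencies too; for both reaction energies the reactant side's energy is taken off the product side's: a difference between the separate, relaxed molecules of the two sides; each species counts as an ideal gas at 1 atm, 298.15 K. This step's reaction energy is 46.5 kcal/mol in electronic energy and 31.2 kcal/mol in free energy: a correction of -15.3 kcal/mol. By itself the entropy term is -12.6 kcal/mol: each of the two products has translation and rotation of its own, where the one reactant had a single share; beside the entropy term stands -2.7 kcal/mol of zero-point energy and thermal enthalpy. Class aside, over 8,144 computed steps in which one molecule becomes two, none larger than 24 non-hydrogen atoms, the middle one of the corrections is -15.1 kcal/mol; four in five stay between -17.1 kcal/mol and -13.3 kcal/mol; without a class to go by, the estimate is the electronic reaction energy less 15.1 kcal/mol, give or take 2.0 kcal/mol. That margin comes from the steps counted, most of which lose a small molecule, and does not hold for every class: many steps that split a molecule take off about 18 kcal/mol. -16.4 kcal/mol is the median correction of 111 counted steps of this one class; four in five of them lie from -16.9 kcal/mol to -15.7 kcal/mol; this step's own correction lies over that range. The class's rule gives a further step's reaction energy in free energy as its electronic reaction energy less 16.4 kcal/mol, give or take 0.7 kcal/mol (how far that range reaches from its median); the two margins come from how far the corrections scatter; the error of the level itself is in neither. This step by the coarser rule: 31.4 kcal/mol, against 31.2 kcal/mol from the calculation, a gap of 0.2 kcal/mol, inside that rule's margin of 2.0 kcal/mol. The class's rule yields 46.5 kcal/mol less 16.4 kcal/mol, that is 30.1 kcal/mol, and leaves 1.1 kcal/mol to the computed 31.2 kcal/mol: outside the class's margin of 0.7 kcal/mol; here the coarser rule comes nearer.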